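Question: how high is the barrier of the step below, and which numbers can be quoted for it?

The step is `CCCCN(Cc1cc(Br)cc(Br)[c:3]1[O-:4])C(=S)Nc1ccccc1.C[CH2:7][Br:8]>>c1([c:3]([O:4][CH2:7]C)c(Br)cc(c1)Br)CN(CCCC)C(Nc1ccccc1)=S.[Br-:8]`. O4 carries the negative charge and sits on C3, a ring carbon of the substrate. One ring neighbour of C3 bears a bromine atom; the other bears the methylene group that joins the ring to the butyl-substituted nitrogen of the thiourea unit. A second bromine atom stands opposite C3 on the ring. C7 is the methylene carbon of the bromoethane, bonded to a methyl group and to Br8. In the product O4-C7 is a new bond, C7-Br8 is lost and Br8 stands as bromide.

As drawn, the step is a halide displacement at carbon by an aryloxide.

How high is the saddle point? What becomes of that number when the kind of energy changes, and what when the zero of the count changes?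

As the basis for every figure below, the measure is gas-phase electronic energy, from the separate molecules, save where noted. The neural network potential OrbMol v2 gave both energies and geometries. The calculation gives the step a 14.0 kcal/mol barrier above the isolated molecules, in electronic energy. The barrier is that of a single initial conformer.

Electronic energy is the bare kind; the kind beside it here is free energy. The treatment of low modes after Grimme gives each vibration an entropy between that of a harmonic oscillator and that of a free rotor, closer to the rotor the softer the vibration, while zero-point energy and enthalpy stay harmonic. On this treatment the step has a 28.1 kcal/mol barrier above the separated molecules, in free energy (low modes treated after Grimme, 298 K, 1 atm). Free energy instead of electronic energy raises the barrier counted from the separated molecules by 14.1 kcal/mol.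

The zero of the count is the other choice. The two partners also have a minimum of their own, and a barrier can be read off against it. The saddle point then has a 25.3 kcal/mol barrier above the two partners' complex, in electronic energy. From the partners' complex the electronic barrier is 11.3 kcal/mol higher than from the separate molecules. In the other kind of energy the same saddle point has a 26.5 kcal/mol barrier above the complex of the two partners, in free energy. The potential was fitted to ωB97M-V/def2-TZVPD.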